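Question: for the ring closure `Fc1ccc([N:6]=[N+:3]=[N-:4])cc1.C[C:5]#[C:9]C=O>>C[c:5]1[n:6](-c2ccc(F)cc2)[n:3][n:4][c:9]1C=O`, how high is the barrier, how long are the two forming bonds at the saddle point, and where on the path does that saddle point lie?

The forecaster could see the drawn structures, the list of bonds that change, the method and the medium. It could see no energy, no length and no bond order from the calculation. The structures themselves say this much. Partner A is `[N-:4]=[N+:3]=[N:6]c1ccc(F)cc1`, which bears N3, N4 and N6, and partner B is `C[C:5]#[C:9]C=O`, which bears C5 and C9. In partner A the three nitrogen atoms stand in a chain, with N6 attached to the ring that carries fluorine and N4 at the open end. In partner B the triple bond runs between C5, which carries the methyl group, and C9, which carries the aldehyde group. N6-C5 forms and N4-C9 forms, so a five-membered ring closes, and no bond is broken outright.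

The forecaster reasoned that two molecules must be brought into a tight cyclic arrangement, and it expected an entropic penalty on top of an intrinsic electronic cost. It thought that the aldehyde group would make the triple bond electron-poor, and that this should bring the barrier below that of a plain alkyne. The forecaster assumed that cycloadditions of this kind reach their saddle point near the midpoint of bond formation, so it expected a central transition state. In the forecaster's view C5 should be the more electrophilic carbon, so it guessed a shorter N6-C5 contact and a longer N4-C9 contact.

Geometry comes first. The optimised saddle point has N6-C5 measuring 2.16 Å at the transition state; the forecast of 2.15 Å for N6-C5 came out 0.01 Å too short, which counts as a hit. The second contact of the five-membered ring of reacting atoms appears with N4-C9 measuring 2.18 Å. For this bond, the forecast of 2.30 Å for N4-C9 came out 0.12 Å too long, which counts as a hit.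

The next question is how far the bonding has changed at that geometry. Here bond orders are Wiberg bond orders in the IAO basis and charges are IAO charges, at B3LYP-D3(BJ)/def2-SVP. The calculation finds an N6-C5 bond order of 0.29 at the transition state and an N4-C9 bond order of 0.29. On average the two forming bonds stand at 23% of their change in bond order. On the place of the saddle point along the path, the blind forecast that the transition state would be central does not hold: the saddle point is early.

The energy remains. Throughout, energies are given in free energy (harmonic, 1 atm) at ωB97M-V/def2-TZVP//B3LYP-D3(BJ)/def2-SVP in the gas phase, unless something else is named, and a barrier is counted from the separated molecules. A split of the electronic barrier into its parts is available: the 18.9 kcal/mol of electronic energy to distort partner A, the 9.7 kcal/mol of electronic energy to distort partner B and the electronic interaction energy of -14.8 kcal/mol between them add up to the barrier of 13.8 kcal/mol in electronic energy above the separated molecules at B3LYP-D3(BJ)/def2-SVP in the gas phase. The product side lies at a reaction energy in free energy (harmonic, 1 atm) between the separate, relaxed molecules of the two sides at ωB97M-V/def2-TZVP//B3LYP-D3(BJ)/def2-SVP in the gas phase that comes to -56.9 kcal/mol. The climb to the saddle point comes out as a barrier of 32.2 kcal/mol in free energy (harmonic, 1 atm) above the separated molecules at ωB97M-V/def2-TZVP//B3LYP-D3(BJ)/def2-SVP in the gas phase. The blind forecast of 26.0 kcal/mol for the barrier in free energy (harmonic, 1 atm) above the separated molecules at ωB97M-V/def2-TZVP//B3LYP-D3(BJ)/def2-SVP in the gas phase came out 6.2 kcal/mol too low.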